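In `O=[CH:2][C:9](=O)/[CH:8]=[CH:5]/O` the aldehyde carbon C2 is bonded to the ketone carbon C9. C9 carries its own oxygen and is joined to C8, and C8 is doubly bonded to C5, which bears a hydroxyl group. The formyl group and the hydroxyl-bearing carbon thus stand at the two ends of a chain of four carbon atoms.

Which bonds have to change to reach `O=[CH:2][C@H:5](O)[CH:8]=[C:9]=O`? The formyl group moves along the chain: C9-C2 breaks and C2-C5 forms. C5-C8 drops to a single bond, and C9-C8 rises to a double bond. C9 keeps its oxygen and ends as the central carbon of a ketene unit, while C5 becomes a stereocentre carrying hydroxyl, formyl, hydrogen and C8.

What does the saddle point look like? The reacting atoms C2, C9, C8 and C5 form a ring of four atoms there. The saddle point and the minima on both sides of it were optimised at B3LYP-D3(BJ)/def2-SVP in the gas phase.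

How high is the barrier for moving a formyl group in this way, and how does the number differ when other levels are applied as single points to these geometries? A convention comes before any energy: energies are given in electronic energy at B3LYP-D3(BJ)/def2-SVP in the gas phase, unless something else is named, and a barrier is counted from the minimum at the reactant end of the path.

What does the change of level do to the barrier? In the calculation, set against B3LYP-D3(BJ)/def2-SVP, M06-2X/def2-TZVP//B3LYP-D3(BJ)/def2-SVP raises the barrier, counted from the minimum at the reactant end of the path, by 1.5 kcal/mol, both in electronic energy in the gas phase.

What are the barriers themselves, level by level? For this formyl shift, with the saddle point and the minima on both sides kept as optimised at B3LYP-D3(BJ)/def2-SVP, the barrier in electronic energy above the minimum at the reactant end of the path in the gas phase comes to 65.9 kcal/mol at B3LYP-D3(BJ)/def2-SVP, 67.4 kcal/mol at M06-2X/def2-TZVP and 66.9 kcal/mol at ωB97M-V/def2-TZVP.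

What remains is the energy of the ketene product against the starting enol. The geometry's own level yields a 9.7 kcal/mol reaction energy in electronic energy between the minima at the two ends of the path at B3LYP-D3(BJ)/def2-SVP in the gas phase. The next level returns a 5.7 kcal/mol reaction energy in electronic energy between the minima at the two ends of the path at M06-2X/def2-TZVP//B3LYP-D3(BJ)/def2-SVP in the gas phase. The third level has a 5.7 kcal/mol reaction energy in electronic energy between the minima at the two ends of the path at ωB97M-V/def2-TZVP//B3LYP-D3(BJ)/def2-SVP in the gas phase.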